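Reading the groups off the drawing of `[H]/[N:2]=[CH:7]/[C:9](C)=[CH:6]/N.O[CH3:1]>>C/[C:9]([CH:6](N)[CH2:1]O)=[CH:7]/[NH2:2]`: an amino group sits on C6, a methyl group on C9 and a hydroxyl group on C1. In this step a carbon-carbon bond forms, a hydrogen-nitrogen bond forms, a carbon-hydrogen bond breaks, a carbon-carbon single bond becomes a double bond, a carbon-carbon double bond becomes a single bond and a carbon-nitrogen double bond becomes a single bond; the steps of its class, steps that start from two molecules, taken from a public data set and computed anew, all share this pattern of bonds between the same elements. The sorting looks at the changing bonds and at which of them share an atom, at nothing beyond in the molecules; the members hold up to 9 non-hydrogen atoms. One molecule is an open chain: N2 carries one hydrogen and a double bond to C7, C7 carries one hydrogen and a single bond to C9, and C9 has a double bond to C6, which also carries one hydrogen. The other is methanol, whose C1 carries H1 and two further hydrogens. Two bonds form, C1-C6 and N2-H1, and one breaks, C1-H1. Along the chain, C7-N2 drops to a single bond, C7-C9 rises to a double bond and C9-C6 drops to a single bond. At the saddle point the reacting atoms C1, C6, C9, C7, N2 and H1 form a ring of six atoms. In the product C6 bears a hydroxymethyl group through C1, and N2 bears two hydrogens, the former H1 among them. Geometries from B3LYP-D3(BJ)/def2-SVP; on them electronic energies in the gas phase, barriers from the separated molecules. From B3LYP-D3(BJ)/def2-SVP to ωB97M-V/def2-TZVP this step's barrier goes from 33.6 kcal/mol to 42.6 kcal/mol: by +9.0 kcal/mol. Among the 51 steps of its class computed alike the median move is +7.4 kcal/mol; between +6.2 kcal/mol and +9.9 kcal/mol lie eight of ten: this step lies inside that span. For a next step of this class computed alike, add the class's median to its barrier at B3LYP-D3(BJ)/def2-SVP and allow 2.5 kcal/mol either way for the barrier at ωB97M-V/def2-TZVP: the sum lay that near in eight of ten or more of the steps counted. Left as it stands, this step's 33.6 kcal/mol at B3LYP-D3(BJ)/def2-SVP lies 9.0 kcal/mol from its barrier at ωB97M-V/def2-TZVP; once the median is added the distance is 1.6 kcal/mol (the sum: 41.0 kcal/mol): within the allowance. This step is one of the 51 steps counted.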